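The forecaster could see the drawn structures, the bonds that change, the level and the medium, and it could see no number of the calculation. What stood in front of it was this reaction: `CC(C)/[CH:5]=[S+:6]/[O-:8].C/[CH:9]=[CH:1]/c1ccco1>>CC(C)[C@@H:5]1[S:6][O:8][C@H:9](C)[C@H:1]1c1ccco1`. As drawn, from left to right, this step is a 1,3-dipolar cycloaddition of a sulfine (a thiocarbonyl oxide) to an alkene. Partner A is `CC(C)/[CH:5]=[S+:6]/[O-:8]`, which bears C5, S6 and O8, and partner B is `C/[CH:9]=[CH:1]/c1ccco1`, which bears C1 and C9.

What does the drawing fix by itself? S6 carries a formal positive charge and O8 a formal negative one. C5 bears the isopropyl group, C9 the methyl group and C1 the furan ring. Two bonds form, C5-C1 and O8-C9, and a ring of five atoms closes with S6 in it. C5-S6 and C1-C9 each drop to a single bond.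

The forecaster reasoned that O8 would attack C9. It expected the furan ring on C1 to carry the positive charge that it mistakenly thought this attack should push there; a nucleophilic attack by O8 would push negative charge towards C1. The forecaster concluded that O8-C9 should be short at the transition state and that C5-C1 should be clearly longer. The forecaster judged the sulfine a weak dipole with a stiff carbon-sulfur double bond. It thought the furan ring would activate the alkene only slightly and the methyl group would add a cost at C9. It reasoned that these points should fix the height of the barrier. The forecaster pictured both new bonds still long and the ring still open at the transition state. It concluded that the transition state should be central.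

Each of these claims needs a number, and the first concerns the distance between C5 and C1 at the saddle point. The optimised structure has C5-C1 at 2.29 Å at the transition state. The forecast of 2.35 Å for C5-C1 was 0.06 Å too long, which counts as a hit. What about the other new bond? The same structure has O8-C9 at 2.08 Å. The forecast of 2.08 Å for O8-C9 was exactly right, which counts as a hit. A distance at the saddle point needs its end point for scale. The finished ring supplies it, with C5-C1 at 1.55 Å at the product end of the path and O8-C9 at 1.44 Å.

Distances alone leave open how much bonding exists, and bond orders need a definition before anything can rest on them: the bond orders are of Wiberg's kind, in the IAO basis and the charges are IAO charges, at B3LYP-D3(BJ)/def2-SVP. The saddle point carries a C5-C1 bond order of 0.35 at the transition state and an O8-C9 bond order of 0.36. The bonds of the two partners stand at a C5-S6 bond order of 1.32, a C1-C9 bond order of 1.42 and an S6-O8 bond order of 1.11. How far have the new bonds come along the path? Here C5-C1 stands at 35% of its change in bond order, and O8-C9 stands at 37% of its change in bond order. O8-C9 and C5-C1 are about equally far along at the transition state, and the calculation assigns a synchronicity of 0.97 at the transition state. Is there any break in the path? Along the path the bonds change in one stage. On average the two forming bonds stand at 36% of their change in bond order at the transition state. The blind forecast that the transition state would be central does not hold: this is an early transition state.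

Which pair of frontier orbitals stands closer? The gap from the HOMO of partner A to the LUMO of partner B at B3LYP-D3(BJ)/def2-SVP, 5.9 eV, is larger than the gap from the HOMO of partner B to the LUMO of partner A at B3LYP-D3(BJ)/def2-SVP, 3.7 eV. And where does charge go at the saddle point? Partner B has given up 0.08 e of charge at the transition state, and partner A has taken up 0.08 e of charge at the transition state.

The energies remain, and they need a convention: unless something else is named, an energy here is an electronic energy at ωB97M-V/def2-TZVP on geometries from B3LYP-D3(BJ)/def2-SVP in the gas phase, and a barrier is counted from the complex of the two partners. What does it cost to bring each partner into its saddle-point shape? The electronic distortion energy of partner B at B3LYP-D3(BJ)/def2-SVP in the gas phase, 10.5 kcal/mol, is smaller than that of partner A, 15.1 kcal/mol. Against that cost stands an electronic interaction energy of -17.8 kcal/mol between the two distorted partners at the transition state at B3LYP-D3(BJ)/def2-SVP in the gas phase. The 15.1 kcal/mol of electronic energy to distort partner A, the 10.5 kcal/mol of electronic energy to distort partner B and the electronic interaction energy of -17.8 kcal/mol between them add up to the barrier of 7.8 kcal/mol in electronic energy above the separated molecules at B3LYP-D3(BJ)/def2-SVP in the gas phase. What separates the two ends of the path? The calculation puts there a reaction energy of -26.8 kcal/mol in electronic energy between the minima at the two ends of the path at ωB97M-V/def2-TZVP//B3LYP-D3(BJ)/def2-SVP in the gas phase. Last, how high is the climb from the complex? The answer is a barrier in electronic energy above the complex of the two partners at ωB97M-V/def2-TZVP//B3LYP-D3(BJ)/def2-SVP in the gas phase that comes to 24.2 kcal/mol. The blind forecast of 20.0 kcal/mol for the barrier in electronic energy above the complex of the two partners at ωB97M-V/def2-TZVP//B3LYP-D3(BJ)/def2-SVP in the gas phase was 4.2 kcal/mol too low. This step's numbers are for its endo transition state, which lies above the exo one. Endo and exo go by the alkene's methyl group here, and not by its aryl group.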